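`[CH2:4]=[NH+:6][CH2-:8].N[CH:2]=[CH2:7]`

Two bonds have to be made: C2-C8 forms, and C4-C7 forms. No bond is marked as breaking. I start from `[CH2:4]=[NH+:6][CH2-:8]` and `N[CH:2]=[CH2:7]`. The three-atom partner runs C4, N6, C8, with a positive formal charge on N6 and a negative one on C8. The other partner carries an amino group on C2, and C2 is doubly bonded to C7.

I follow the drawn bonds. C2-C7 drops to a single bond. C4-N6 drops to a single bond. The product is `N[CH:2]1[CH2:7][CH2:4][NH:6][CH2:8]1`, a saturated ring with the amino group still on C2.

At the saddle point the reacting atoms C2, C7, C4, N6 and C8 form a ring of five atoms.

Now I need energies, and I fix the convention before anything else: the level is B3LYP-D3(BJ)/def2-SVP in the gas phase and the energies are given in electronic energy, unless something else is named; a barrier is counted from the separated molecules. The saddle point and the minima on both sides were optimised there. Every other level is a single point on those structures.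

How high is the barrier at the geometry's own level? What do the other two levels give for this saddle point? How large is each shift?

I take the geometry's own level to begin with. The calculation finds a barrier in electronic energy above the separated molecules at B3LYP-D3(BJ)/def2-SVP in the gas phase that comes to 3.7 kcal/mol.

Next the level without the correction term in its name. For this one I get a barrier in electronic energy above the separated molecules at B3LYP/def2-SVP//B3LYP-D3(BJ)/def2-SVP in the gas phase that comes to 9.7 kcal/mol.

Then the remaining level. Here the single points yield a barrier in electronic energy above the separated molecules at M06-2X/def2-TZVP//B3LYP-D3(BJ)/def2-SVP in the gas phase that comes to 4.9 kcal/mol.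

Now the shifts, in the same order. In electronic energy in the gas phase, the change from B3LYP-D3(BJ)/def2-SVP to B3LYP/def2-SVP//B3LYP-D3(BJ)/def2-SVP raises the barrier, counted from the separated molecules, by 6.0 kcal/mol.

In electronic energy in the gas phase, the change from B3LYP-D3(BJ)/def2-SVP to M06-2X/def2-TZVP//B3LYP-D3(BJ)/def2-SVP raises the barrier, counted from the separated molecules, by 1.3 kcal/mol.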